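`O[CH:5]1O[C:9](=[O:1])C[CH:7]1[OH:3]`

A hydroxyl group and the ring oxygen sit on C5, the hydroxyl group O3-H3 sits on the neighbouring C7, and the carbonyl oxygen O1 and the same ring oxygen sit on C9 in the five-membered lactone of the reaction `O[CH:5]1O[C:9](=[O:1])C[CH:7]1[OH:3]>>O[CH:5]1O[C:9]1(C[CH:7]=[O:3])[OH:1]`. Sorted by what happens to the bonds, this step stands with steps that start from one molecule, from two public data sets, recomputed alike, in which likewise a carbon-carbon bond forms, a hydrogen-oxygen bond forms, a carbon-carbon bond breaks, a hydrogen-oxygen bond breaks, a carbon-oxygen single bond becomes a double bond and a carbon-oxygen double bond becomes a single bond. Of a structure only the changing bonds, and which of them have an atom in common, decide on membership; 10 non-hydrogen atoms is the largest member's size.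

C5 and C7 each bear one hydrogen as well, and a methylene group stands between C7 and C9 in the ring. O3-H3 breaks and O1-H3 forms. In the same step C5-C7 breaks, which opens the lactone ring, and C9-C5 forms. C7-O3 rises to a double bond and C9-O1 drops to a single bond. The reacting atoms form a ring of six atoms at the saddle point: C5, C7, O3, H3, O1 and C9. The product `[O:3]=[CH:7]C[C:9]1([OH:1])O[CH:5]1O` holds a new three-membered ring, an epoxide of C5, C9 and the oxygen that joined them in the lactone. C9 now bears the new hydroxyl group O1-H3 and the methylene group, and C7 is the carbon of an aldehyde group at the end of that chain, with O3 as its carbonyl oxygen.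

Counted from the minimum at the reactant end of the path: electronic energies, gas phase, geometries from B3LYP-D3(BJ)/def2-SVP throughout. This step's barrier is 82.1 kcal/mol at B3LYP/def2-SVP and 81.9 kcal/mol at B3LYP-D3(BJ)/def2-SVP: it moves by -0.2 kcal/mol. Of its class 178 steps are computed alike: for them that move has a median of -0.9 kcal/mol, and eight of ten lie between -1.9 kcal/mol and 0.0 kcal/mol: this step lies inside that span. A median move of -0.9 kcal/mol is less than the scatter around it: the allowance counts for more than the median; for a next step computed alike expect the barrier at B3LYP-D3(BJ)/def2-SVP within 1.0 kcal/mol of its barrier at B3LYP/def2-SVP plus the class's median: it held in eight of ten or more of these steps. With nothing added this step's barrier at B3LYP/def2-SVP lies 0.2 kcal/mol from the one at B3LYP-D3(BJ)/def2-SVP; the class's median brings it to 81.2 kcal/mol, which is 0.7 kcal/mol off: within the allowance; here the barrier at B3LYP/def2-SVP taken as it is lies nearer than the sum. This step belongs to the 178 steps counted.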